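`Br[C:2]#[N+:9][O-:4].COc1ccc(C[C:1]#[CH:7])cc1>>COc1ccc(C[c:1]2[c:2](Br)[n:9][o:4][cH:7]2)cc1`

`[CH:2]#[N+:9][O-:4].COc1ccc(C[C:1]#[CH:7])cc1>>COc1ccc(C[c:1]2[cH:2][n:9][o:4][cH:7]2)cc1`

The two reactions drawn here belong to one class: read from left to right, each is a 1,3-dipolar cycloaddition of a nitrile oxide to an alkyne.

One atom separates the two drawings: the bromo member carries a bromine on C2 of the nitrile oxide, and the hydrogen member carries a hydrogen there. The rest of the starting materials is identical. In each member the nitrile oxide is a chain of three atoms, with C2 triple-bonded to N9 and N9 bonded to O4, a formal plus charge on the nitrogen and a formal minus charge on the oxygen. The partner in both is the same terminal alkyne. C7 is the end carbon and bears a hydrogen, while C1 is triple-bonded to it and carries a methylene group. That methylene is attached to a benzene ring with a methoxy group para to it.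

Two bonds form, C2-C1 and O4-C7, and they close the three-atom chain onto the two alkyne carbons. No bond breaks as drawn. The changed group sits directly on C2, an atom that takes on a new bond, and it stays there in the product.

Each product is an isoxazole, a five-membered ring running C1, C2, N9, O4, C7 and back to C1. The methylene with its methoxyphenyl group stands on C1, next to C2. In the bromo member's product C2 bears the bromine, and in the hydrogen member's product it bears the hydrogen. C7 bears a hydrogen in both.

The numbers compared are electronic energies in the gas phase; both levels use one set of geometries, optimised at B3LYP-D3(BJ)/def2-SVP; which barrier is the lower is said only for gaps over 1.0 kcal/mol; a barrier means, for both members, the height above the separated molecules. The bromo member's barrier stands at 6.5 kcal/mol and the hydrogen member's at 11.3 kcal/mol at B3LYP-D3(BJ)/def2-SVP; the bromo member's is the lower by 4.8 kcal/mol. The bromo member comes to a barrier of 11.3 kcal/mol at ωB97M-V/def2-TZVP, the hydrogen member to one of 15.5 kcal/mol; the bromo member's is the lower by 4.2 kcal/mol. The barriers move by +4.8 kcal/mol for the bromo member and by +4.2 kcal/mol for the hydrogen member between B3LYP-D3(BJ)/def2-SVP and ωB97M-V/def2-TZVP; the hydrogen member's barrier less the bromo member's makes a gap of +4.8 kcal/mol before the change and of +4.2 kcal/mol after, a move of 0.6 kcal/mol. Over 182 counted pairs, made of 139 reactions of this class, 4.2 kcal/mol is the median size of a barrier's move and 0.3 kcal/mol that of a gap's; eight of ten gaps move by 0.8 kcal/mol or less; counted over the 99 pairs whose gap is called at B3LYP-D3(BJ)/def2-SVP: the same order at ωB97M-V/def2-TZVP in 88, the other order in none, too close to call in 11; the count takes in this pair too. Where a further pair of the class comes in, the gap at B3LYP-D3(BJ)/def2-SVP carries over to ωB97M-V/def2-TZVP as it is, within 0.8 kcal/mol in eight cases of ten; a barrier by itself moves by 4.2 kcal/mol in the median, at least twice as far as a gap (0.3 kcal/mol); these numbers leave aside how near either level comes to the truth. For this pair the gap's move is 0.6 kcal/mol: within the 0.8 kcal/mol that covers eight cases of ten; the bromo member has the lower barrier at B3LYP-D3(BJ)/def2-SVP and at ωB97M-V/def2-TZVP alike: the order holds.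

How often such an estimate holds was counted on some computed cases of the class; for further cases it may hold less often.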